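What the forecaster could see was the reaction as drawn, `C1[N:4](CCCC1)[C@H](c1ccccc1)[C@@H]1C[C@H]2[C@H](C2)C1.c1cc(ccc1[CH2:5][Br:1])F>>c1(ccc([CH2:5][N+:4]2(CCCCC2)[C@H](c2ccccc2)[C@@H]2C[C@H]3[C@H](C3)C2)cc1)F.[Br-:1]`, with the level and the medium named and the two changing bonds marked; what it could not see was any number of the calculation. In kind, the step is an SN2 attack on an alkyl halide by a tertiary amine. The substrate carries N4 in its piperidine ring, and N4 also bears a carbon that holds a phenyl ring and a bicyclic ring system. The fluorobenzyl bromide carries C5 between a para-fluorinated benzene ring and Br1. N4-C5 forms and C5-Br1 breaks, and two neutral molecules give an ammonium cation and a bromide anion.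

The forecaster reasoned that nothing around the reacting pair would stabilise the growing separation of charge. It expected the transition state to rest on the internal electrostatics of an ion pair, with a well-stretched carbon-bromine bond. The forecaster thought that the benzylic position and a good leaving group should help. It argued that the branched group on N4 would impede the approach to C5 and raise the electronic barrier. The forecaster assumed that bringing two molecules together would add a penalty in free energy on top of that electronic barrier. It pictured the forming bond as kept long by the branched group, and it reasoned that the lack of any stabilising surroundings would demand considerable bond formation.

A neural network potential named OrbMol v2 yielded both geometries and energies. Throughout, numbers mean gas-phase free energy (low modes after Grimme, 298 K, 1 atm), counted from the separated molecules, except where stated. For the step as a whole, the calculation arrives at a barrier of 37.6 kcal/mol. The blind forecast of 32.0 kcal/mol for the barrier came out 5.6 kcal/mol too low. The barrier rests on one initial conformer.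

The structure of the saddle point comes next. GFN2-xTB provided both the charges and the Wiberg bond orders. Around C5 the saddle point shows an angle N4-C5-Br1 of 161° at the saddle. The two changing bonds there carry a bond order of 0.33 for N4-C5 at the saddle point alongside a bond order of 0.46 for C5-Br1. Across the pair, the substrate has given up charge at the transition state, and the fluorobenzyl bromide has taken up charge at the saddle point.

Now the carbon-bromine bond. The reactant has C5-Br1 measuring 1.96 Å at the path's reactant end, and the saddle point shows C5-Br1 measuring 2.58 Å at the saddle point. The guess of 2.50 Å for C5-Br1 proved 0.08 Å too short. Turning to the forming bond, the product has N4-C5 of length 1.53 Å at the product end of the path, and the saddle point shows N4-C5 at 2.05 Å at the saddle. The guess of 2.10 Å for N4-C5 ended up 0.05 Å too long. The potential stands in for ωB97M-V in def2-TZVPD.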